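`O[CH:1]=[CH2:5].[H]/N=[C:2](/C)[N:7](C)C`

On the left, a hydroxyl group sits on C1 of `O[CH:1]=[CH2:5]`, and C5, the other end of its double bond, is a methylene end. In `[H]/N=[C:2](/C)[N:7](C)C`, C2 carries a methyl group and a doubly bonded imine nitrogen with its hydrogen, and N7, singly bonded to C2, carries two methyl groups. The product side is `[H]/N=[C:2](/C)[CH:1](O)[CH2:5][N:7](C)C`. A carbon-carbon bond forms, a carbon-nitrogen bond forms, a carbon-nitrogen bond breaks and a carbon-carbon double bond becomes a single bond: this step and the other members of its class, steps that start from two molecules, taken from a public data set and computed anew, share this pattern of bonds. The class takes in which changing bonds share an atom and leaves out all else in a structure; in size the members go up to 10 non-hydrogen atoms. Of the two partners, the first is vinyl alcohol, an enol, and the second is an amidine with C2 as the carbon between its two nitrogens. Two bonds form: C2-C1 joins the amidine carbon to the oxygen-bearing end of the enol, and N7-C5 joins the dimethylamino nitrogen to the methylene end. N7-C2 breaks, and C1-C5 drops to a single bond. At the saddle point, C1, C2, C5 and N7 form a ring of four atoms. In the product, C2 bears C1 in place of N7, C1 is a saturated carbon with the hydroxyl group and one hydrogen, and C5 is a methylene carbon bearing the dimethylamino nitrogen. On geometries from B3LYP-D3(BJ)/def2-SVP throughout: electronic energies in the gas phase, with barriers from the separated molecules. The barrier of this step: 56.1 kcal/mol at B3LYP-D3(BJ)/def2-SVP; 59.6 kcal/mol at ωB97M-V/def2-TZVP; the move, +3.5 kcal/mol. Of its class 217 steps are computed alike: for them that move has a median of +3.7 kcal/mol, and eight of ten lie between +2.1 kcal/mol and +5.5 kcal/mol: this step lies inside that span. What carries over to a next step computed alike is the barrier at B3LYP-D3(BJ)/def2-SVP plus the class's median, with an allowance of 1.8 kcal/mol, as an estimate of the barrier at ωB97M-V/def2-TZVP: the sum lay that near in eight of ten or more of the steps counted. With nothing added this step's barriers at B3LYP-D3(BJ)/def2-SVP and at ωB97M-V/def2-TZVP lie 3.5 kcal/mol apart; once the median is added the distance is 0.2 kcal/mol (the sum: 59.8 kcal/mol): within the allowance. This step is one of the 217 steps counted.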